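`O=C1CC[N+:2](=[CH2:7])[N-:5]1.O=C(C(F)(F)F)[CH:8]=[CH2:1]>>O=C1CC[N:2]2[CH2:7][CH2:1][C@H:8](C(=O)C(F)(F)F)[N:5]12`

`O=C1CC[N+:2](=[CH2:7])[N-:5]1.C[CH:8]=[CH2:1]>>C[C@@H:8]1[N:5]2C(=O)CC[N:2]2[CH2:7][CH2:1]1`

The two reactions drawn here belong to one class: read from left to right, each is a 1,3-dipolar cycloaddition of an azomethine imine to an alkene.

The single change between the two structures is the group on C8 of the alkene: a trifluoroacetyl group in the trifluoroacetyl member, a methyl group in the methyl member. C8 is a reacting atom and gains a bond, and the varied group stands directly on it. In the trifluoroacetyl member, the carbonyl carbon of that group is joined to C8 and bears a trifluoromethyl group; the alkene of the methyl member is propene. The other alkene carbon, C1, is a methylene end in both members. The azomethine imine is the same molecule in both reactions: a five-membered ring of N2, N5, a carbonyl carbon and two methylene carbons. N2 carries the formal positive charge and a double bond to the exocyclic methylene carbon C7; N5 carries the formal negative charge and is bonded to the ring carbonyl carbon. Two bonds form, C7-C1 and N5-C8. No bond breaks outright: C7-N2 drops to a single bond, and C1-C8 drops to a single bond. The formal charges disappear. Each product is a bicycle of two five-membered rings that share the nitrogen-nitrogen bond, the new ring running through N2, C7, C1, C8 and N5. In each product, C8 is a stereocentre that carries the varied group and is bonded to N5.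

A barrier means, for both members, the height above the separated molecules; one set of geometries, from B3LYP-D3(BJ)/def2-SVP, serves both levels; a gap is called only where it is larger than 1.0 kcal/mol; all barriers here are electronic energies in the gas phase. Each member's transition state is the exo one; the endo paths are not compared here.

At M06-2X/def2-TZVP the barrier is 4.0 kcal/mol for the trifluoroacetyl member and 9.0 kcal/mol for the methyl member; between the two lies a gap of 5.0 kcal/mol, the trifluoroacetyl member being the lower.

The trifluoroacetyl member comes to a barrier of 3.5 kcal/mol at ωB97M-V/def2-TZVP, the methyl member to one of 8.3 kcal/mol; the gap is 4.8 kcal/mol, and the lower barrier is the trifluoroacetyl member's.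

The trifluoroacetyl member's barrier moves by -0.5 kcal/mol from M06-2X/def2-TZVP to ωB97M-V/def2-TZVP, the methyl member's by -0.7 kcal/mol: the gap (the methyl member's barrier less the trifluoroacetyl member's) goes from +5.0 kcal/mol to +4.8 kcal/mol and so moves by 0.2 kcal/mol.

Across 242 counted pairs of 267 reactions in this class, the same change of level moves a barrier by 0.7 kcal/mol in the median and a pair's gap by 0.2 kcal/mol, sizes without sign; eight of ten gaps move by 0.4 kcal/mol or less; of the 189 pairs with a called gap at M06-2X/def2-TZVP the order is the same at ωB97M-V/def2-TZVP for 182, the other way round for none and too close to call for 7; the class's count takes in this pair too.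

If a further pair of this class is in question, carry the gap over from M06-2X/def2-TZVP to ωB97M-V/def2-TZVP unchanged and allow 0.4 kcal/mol, which covers eight cases of ten; a single barrier is another matter: its median move, 0.7 kcal/mol, is at least twice the gap's, 0.2 kcal/mol; none of these numbers says how accurate either level is.

Worked on this pair: a move of 0.2 kcal/mol, within the allowance of 0.4 kcal/mol; the trifluoroacetyl member has the lower barrier at M06-2X/def2-TZVP and at ωB97M-V/def2-TZVP alike: the order holds.

How often such an estimate holds was counted on some computed cases of the class; for further cases it may hold less often.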